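Take the step `C=CC[N:5]=[N+:4]=[N-:1].CN(C)[C:6]#[C:2]C>>C=CC[n:5]1[n:4][n:1][c:2](C)[c:6]1N(C)C`: which bonds change, how far has each come at the transition state, and what energy does the climb there cost?

A dimethylamino group sits directly on C6, and a methyl group sits on C2. An allyl group sits on N5, N1 carries no substituent, and N4 stands between those two nitrogens. Partner A is `C=CC[N:5]=[N+:4]=[N-:1]`, which bears N1, N4 and N5, and partner B is `C[C:2]#[C:6]N(C)C`, which bears C2 and C6. C6 and C2 are joined by the triple bond of partner B, and N5, N4 and N1 form the chain of partner A. As drawn, from left to right, this step is a 1,3-dipolar cycloaddition of an azide to an alkyne. Two bonds form, N5-C6 and N1-C2. The labelled product pairs N5 with C6 and N1 with C2. The product as drawn holds a five-membered ring. The carbon-carbon double bond of the allyl group is drawn unchanged.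

From these structures the forecaster reasoned that the nitrogen lone pair of the amino group would push electron density onto C2. It reasoned that C2 would then be the nucleophilic end of the triple bond, and that N1 would be the end of the chain best able to accept it. The forecaster expected N1-C2 to be further along than N5-C6 at the transition state, with N5-C6 the notably longer contact. The forecaster argued that the amino group should bring the barrier down.

Now the transition state itself. The optimised structure has 2.69 Å for N5-C6 and 1.94 Å for N1-C2 at the transition state. The forecast of 2.55 Å for N5-C6 was 0.14 Å too short, which counts as a hit. The forecast of 2.05 Å for N1-C2 was 0.11 Å too long, which counts as a hit.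

How far has each bond come? The bond orders are of Wiberg's kind, in the IAO basis and the charges are IAO charges, at B3LYP-D3(BJ)/def2-SVP. In the calculation, the bond order of N5-C6 at the transition state, 0.11, is smaller than that of N1-C2, 0.43. Of the two bonds already present in the partners, the same structure has a bond order of 1.97 for N4-N1 at the transition state and a bond order of 2.29 for C6-C2. N1-C2 stands at 32% of its change in bond order, while N5-C6 stands at 9% of its change in bond order. Along the path N1-C2 changes before N5-C6. On the question of progress, the blind forecast that N1-C2 would be further along than N5-C6 at the transition state holds: at the transition state, N1-C2 is further along than N5-C6. On average the two forming bonds stand at 21% of their change in bond order at the transition state, and the saddle point is early. The path runs in one stage.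

Which partner gives electrons on the way to this point? Partner B has given up 0.27 e of charge at the transition state. Which pair of frontier orbitals stands closer? The gap from the HOMO of partner A to the LUMO of partner B at B3LYP-D3(BJ)/def2-SVP, 8.6 eV, is larger than the gap from the HOMO of partner B to the LUMO of partner A at B3LYP-D3(BJ)/def2-SVP, 4.5 eV.

What remains is the energy of the step. Energies are given in electronic energy at ωB97M-V/def2-TZVP//B3LYP-D3(BJ)/def2-SVP in the gas phase and a barrier is counted from the complex of the two partners, unless something else is named. In the calculation, reaching the transition state takes a barrier of 20.5 kcal/mol in electronic energy above the complex of the two partners at ωB97M-V/def2-TZVP//B3LYP-D3(BJ)/def2-SVP in the gas phase. The blind forecast of 13.0 kcal/mol for the barrier in electronic energy above the complex of the two partners at ωB97M-V/def2-TZVP//B3LYP-D3(BJ)/def2-SVP in the gas phase was 7.5 kcal/mol too low. The calculation ends the step at the product with a -69.1 kcal/mol reaction energy in electronic energy between the minima at the two ends of the path at ωB97M-V/def2-TZVP//B3LYP-D3(BJ)/def2-SVP in the gas phase.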